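In `C[SiH:2](C)[CH2:5]/[CH:7]=[CH:8]/c1ccccn1>>C[SiH:2](C)[C@@H:8](c1ccccn1)[CH:7]=[CH2:5]`, Si2-C8 forms and Si2-C5 breaks. As drawn, from left to right, this step is a 1,3-silyl shift of an allylsilane. The reactant is an open-chain silane that carries one ring. Its silicon, Si2, bears two methyl groups and one hydrogen, and its fourth bond goes to the methylene carbon C5. C5 is joined to C7, and C7 is joined to C8 by the double bond of the chain. C8 bears one hydrogen and a pyridine ring, attached through the ring carbon next to the nitrogen. The product is an isomer of the reactant, with silicon at the other end of the three-carbon chain. C7-C8 drops to a single bond, and C5-C7 rises to a double bond. C5 is now a terminal methylene carbon with two hydrogens and no bond to silicon. C7 bears one hydrogen and links this vinyl end to C8. C8 holds four different partners: Si2, the pyridine ring, C7 and one hydrogen. It is a stereocentre, drawn with one defined configuration, and the reactant has no stereocentre. The geometries come from B3LYP-D3(BJ)/def2-SVP and stay the same at both levels; electronic energies in the gas phase are used throughout; each reaction energy is taken between the reactant and the product, each at its lowest located minimum. This step's reaction energy is 7.7 kcal/mol at B3LYP/def2-SVP and 4.6 kcal/mol at B3LYP-D3(BJ)/def2-SVP; the shift is -3.1 kcal/mol. For this class (227 counted steps), the shift has a median of -2.0 kcal/mol, eight of ten from -2.8 kcal/mol to -0.7 kcal/mol; among those counted, this step lies under that span. With a further step of this class in hand, the reaction energy at B3LYP-D3(BJ)/def2-SVP is estimated as the one at B3LYP/def2-SVP less 2.0 kcal/mol; 1.3 kcal/mol is the margin, that span's farthest reach from its median; such a margin covers the move from one level to the other and says nothing of the error left at the second. Applied to this step, the rule turns 7.7 kcal/mol into 5.7 kcal/mol (less 2.0 kcal/mol), where B3LYP-D3(BJ)/def2-SVP gives 4.6 kcal/mol; the two values lie 1.1 kcal/mol apart, inside the margin; since the margin is the span's longer side, a step beyond the end nearer the median can still lie inside it.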